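The methyl member is drawn as `CC(C)(C)[N+:3](=[CH2:7])[O-:9].C[C:8]#[CH:1]>>CC(C)(C)[N:3]1[CH2:7][CH:1]=[C:8](C)[O:9]1`, and the bromo member as `CC(C)(C)[N+:3](=[CH2:7])[O-:9].Br[C:8]#[CH:1]>>CC(C)(C)[N:3]1[CH2:7][CH:1]=[C:8](Br)[O:9]1`. The two reactions drawn here belong to one class: read from left to right, each is a 1,3-dipolar cycloaddition of a nitrone to an alkyne.

One group is all that separates the two: a methyl group in the methyl member, a bromine atom in the bromo member. The nitrone is the same in both, `[CH2:7]=[N+:3]([O-:9])C(C)(C)C`: N3 carries a tert-butyl group, a double bond to the methylene carbon C7, a single bond to O9 and the positive charge, and O9 carries the negative charge. The alkyne partner is propyne in the methyl member and bromoacetylene in the bromo member; in each, C1 and C8 share the triple bond, and C1 is the end with a hydrogen on it. In both reactions C7-C1 forms and O9-C8 forms, and no bond breaks in the drawing. C7-N3 drops to a single bond and C1-C8 drops to a double bond. The changed group sits on C8, an atom that gains a bond. Each product is a neutral five-membered ring, running N3, C7, C1, C8, O9 and back to N3, with a double bond between C1 and C8. The tert-butyl group stays on N3, and C8 keeps the changed group.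

Both members' barriers are counted from the separated molecules; both levels use one set of geometries, optimised at B3LYP-D3(BJ)/def2-SVP; the numbers compared are electronic energies in the gas phase; gaps of 1.0 kcal/mol or less are left uncalled. For the methyl member the barrier at B3LYP-D3(BJ)/def2-SVP is 8.5 kcal/mol, for the bromo member it is 7.3 kcal/mol: the two lie 1.2 kcal/mol apart, and the bromo member has the lower barrier. At B3LYP-D3(BJ)/def2-TZVP one finds a barrier of 12.8 kcal/mol for the methyl member and of 10.9 kcal/mol for the bromo member; between the two lies a gap of 1.9 kcal/mol, the bromo member being the lower. From B3LYP-D3(BJ)/def2-SVP to B3LYP-D3(BJ)/def2-TZVP the methyl member's barrier moves by +4.3 kcal/mol and the bromo member's by +3.6 kcal/mol; the gap between the two, counted as the bromo member's barrier less the methyl member's, changes from -1.2 kcal/mol to -1.9 kcal/mol, by 0.7 kcal/mol. For the 266 pairs counted in this class, which 274 reactions make up, a barrier's move has a median size of 4.9 kcal/mol, a gap's move one of 0.4 kcal/mol, and eight of ten gaps move by no more than 0.8 kcal/mol; where the gap is called at B3LYP-D3(BJ)/def2-SVP, in 183 pairs, the order holds at B3LYP-D3(BJ)/def2-TZVP in 165, turns in none and is too close to call in 18; this pair is among those counted. If a further pair of this class is in question, the gap at B3LYP-D3(BJ)/def2-TZVP is usually found within 0.8 kcal/mol of the gap at B3LYP-D3(BJ)/def2-SVP; the barriers themselves move at least twice as far: 4.9 kcal/mol in the median against 0.4 kcal/mol; the 0.8 kcal/mol comes from the spread of the gaps' moves and says nothing of the error of either level. Worked on this pair: a move of 0.7 kcal/mol, within the allowance of 0.8 kcal/mol; the pair's order holds: the bromo member has the lower barrier at B3LYP-D3(BJ)/def2-SVP and at B3LYP-D3(BJ)/def2-TZVP.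

How often such an estimate holds was counted on some computed cases of the class; for further cases it may hold less often.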